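In `O=[N+]([O-])[C:5]1=[C:3](Cl)[CH2:6][N:8]=[N:7][CH2:1]1>>O=[N+]([O-])[C:5]([C:3](Cl)=[CH2:6])=[CH2:1].[N:8]#[N:7]`, the bonds that have to break are C6-N8 and C1-N7. As drawn, from left to right, this step is a retro-Diels-Alder loss of dinitrogen from a 3,6-dihydropyridazine to a diene.

The reactant `O=[N+]([O-])[C:5]1=[C:3](Cl)[CH2:6][N:8]=[N:7][CH2:1]1` is a six-membered ring of four carbons and two nitrogens, and it holds two double bonds. One of these joins the neighbouring nitrogens N7 and N8, which carry neither hydrogen nor any other group. The other is C3-C5, where C3 bears the chlorine and C5 bears the nitro group. C6 and C1 are methylene carbons with two hydrogens each, and each links one end of that carbon pair to one ring nitrogen: C6 stands between C3 and N8, C1 between C5 and N7.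

The product side has two separate molecules. The first is the open-chain diene `[CH2:6]=[C:3](Cl)[C:5](=[CH2:1])[N+](=O)[O-]`, four carbons in a row from C6 through C3 and C5 to C1, with methylene ends at C6 and C1. The second is dinitrogen, `[N:8]#[N:7]`, made of N7 and N8. C6-C3 rises to a double bond, and C5-C1 rises to a double bond. C3-C5 drops to a single bond. N7-N8 rises to a triple bond.

The energies are electronic, in the gas phase; both levels are run on one set of geometries, from B3LYP-D3(BJ)/def2-SVP; by reaction energy is meant the difference between the separate, relaxed molecules of the two sides. For this step the calculation gives a reaction energy of -38.0 kcal/mol at M06-2X/def2-TZVP and of -37.1 kcal/mol at ωB97M-V/def2-TZVP; that is a shift of +0.9 kcal/mol. Over 345 counted steps of this class, the shift has a median of +1.1 kcal/mol, eight of ten from +0.6 kcal/mol to +1.8 kcal/mol; this step is among those counted and lies inside that span. On a further step of the class, the reaction energy at ωB97M-V/def2-TZVP is estimated as the one at M06-2X/def2-TZVP plus 1.1 kcal/mol, usually to within 0.7 kcal/mol, as far as that span reaches from the median; what the margin covers is the shift's spread among the counted steps, not the error of either level. For this step the rule yields -38.0 kcal/mol plus 1.1 kcal/mol, that is -36.9 kcal/mol, where ωB97M-V/def2-TZVP gives -37.1 kcal/mol; the difference, 0.2 kcal/mol, is inside the margin.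

How often such an estimate holds was counted on some computed cases of the class; for further cases it may hold less often.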